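How do these two molecules, `C=[S+][O-]` and `C=CC(=O)OC`, end up as one ring?

Let us start at the reactant end of the path, with the two molecules as drawn. In `[CH2:3]=[S+:7][O-:2]` the methylene carbon C3 carries a double bond to S7, and S7 carries O2. The formal charges sit on these two atoms: plus on S7, minus on O2. In `COC(=O)[CH:1]=[CH2:5]` the methylene end C5 carries a double bond to C1, and C1 bears the ester group.

Now look over at the other end and read the product, `COC(=O)[C@H:1]1[O:2][S:7][CH2:3][CH2:5]1`. It holds a ring of five atoms, and walking round it you pass C1, O2, S7, C3 and C5 and come back to C1. The ester group stands on C1, and the formal charges are gone.

Compare the two ends atom by atom, and the list of changes can be written down. Two bonds form, C3-C5 and O2-C1. C3-S7 drops to a single bond, and C5-C1 drops to a single bond as well. So the methylene carbon of one molecule meets the methylene end of the other, and the oxygen meets the carbon with the ester group.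

That list says what changes, and it leaves three things open. Where on the path does the transition state lie? How high is it? And do C3-C5 and O2-C1 change together or one after the other?

To answer these, we walk along the path from the reactant end and stop at a few points, looking each time at the two new bonds. Two conventions come along for the walk. Unless something else is named, an energy here is an electronic energy at B3LYP-D3(BJ)/def2-SVP in the gas phase, and a barrier is counted from the complex of the two partners. Also, bond orders are Wiberg bond orders in the IAO basis.

Our opening stop shows where C3 and C5, and O2 and C1, stand. 3% into the stretch of the path in which the bonds change, the electronic energy at B3LYP-D3(BJ)/def2-SVP in the gas phase stands at 4.5 kcal/mol above the complex of the two partners; C3-C5 is 2.65 Å long (bond order 0.08), O2-C1 is 2.70 Å long (0.04).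

The next place to look is the top of the climb, the transition state, where the reacting atoms form a ring of five atoms, with the endo shape that the calculation finds and the ester carbonyl group s-cis to the reacting double bond beside it. Where does it sit? The transition state comes at 35% of the stretch of the path in which the bonds change, and judged by how far the bond changes have come, the transition state is early. How high is it? The calculation assigns it a barrier of 12.0 kcal/mol in electronic energy above the complex of the two partners at B3LYP-D3(BJ)/def2-SVP in the gas phase. Right beside that stands a barrier of 20.4 kcal/mol in electronic energy above the complex of the two partners at ωB97M-V/def2-TZVP//B3LYP-D3(BJ)/def2-SVP in the gas phase.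

Now go on past the top, on the way to the ring, and look at the two new bonds once more. 74% into the stretch of the path in which the bonds change, the electronic energy at B3LYP-D3(BJ)/def2-SVP in the gas phase stands at 3.6 kcal/mol below the complex of the two partners; C3-C5 is 1.59 Å long (bond order 0.94), O2-C1 is 2.01 Å long (0.57).

Is there a stop on the way, some intermediate between the reactants and the ring? Along the path the bonds change in one stage. That leaves the timing of the two new bonds, which we can follow one at a time. C3-C5 reaches half of its change at 37% of the stretch of the path in which the bonds change, and O2-C1 reaches half of its change at 67% of that stretch. And for the sequence, along the path O2-C1 lags behind C3-C5.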